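Bonds to break and make, read straight off `FC(F)(F)O[C:1]1=[C:4](Cl)[CH2:2][N:8]=[N:6][CH2:3]1>>FC(F)(F)O[C:1]([C:4](Cl)=[CH2:2])=[CH2:3].[N:8]#[N:6]`: C2-N8 and C3-N6 break, and the rest is a reshuffling of bond order among atoms already joined. As drawn, from left to right, this step is a retro-Diels-Alder loss of dinitrogen from a 3,6-dihydropyridazine to a diene. The reactant, `FC(F)(F)O[C:1]1=[C:4](Cl)[CH2:2][N:8]=[N:6][CH2:3]1`, is a six-membered ring, taken in order C1, C4, C2, N8, N6, C3. C1 and C4 share a carbon-carbon double bond, and N6 and N8 share a nitrogen-nitrogen double bond. C2 and C3 are methylene carbons, each bonded to one ring nitrogen. C1 carries a trifluoromethoxy group through its oxygen, and C4 carries a chlorine atom. N6-N8 rises to a triple bond, and that pair of atoms leaves as dinitrogen, `N#N`. C2-C4 rises to a double bond, C1-C3 rises to a double bond, and C4-C1 drops to a single bond. The other product, `[CH2:2]=[C:4](Cl)[C:1](=[CH2:3])OC(F)(F)F`, is an open-chain diene, with C2 and C3 as its terminal methylene carbons and C1 and C4 as its inner carbons. The structures are the gas-phase ones throughout, and a solvent model is laid on them in single-point calculations; the zero of every barrier is the reactant at its lowest located minimum; the level is B3LYP-D3(BJ)/def2-SVP throughout, and the kind of energy is electronic. This step's barrier stands at 11.4 kcal/mol in a conductor-like polarizable continuum model of acetonitrile and at 12.2 kcal/mol in the SMD (solvation model based on density) continuum model of acetonitrile: a change of +0.8 kcal/mol. Across the 345 steps counted in this class, the same change of model shifts the barrier by +0.7 kcal/mol in the median, and by +0.5 kcal/mol to +0.9 kcal/mol in eight of ten; this step belongs to those counted and lies within that span. With a further step of the class in view, the barrier in the SMD model of acetonitrile is estimated as the one in the conductor-like model of acetonitrile plus 0.7 kcal/mol, the margin being 0.2 kcal/mol, the span's greatest distance from the median; no error of a continuum model is in that margin, only the spread of the shift. Worked through for this step, 11.4 kcal/mol plus 0.7 kcal/mol equals 12.1 kcal/mol, and the calculation in the SMD model of acetonitrile has 12.2 kcal/mol, so that 0.1 kcal/mol lies between the two, inside the margin; without the 0.7 kcal/mol of the rule the gap is 0.8 kcal/mol.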